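Which bonds have to be made and broken, label by label, in `Brc1ccc[n:6][c:1]1[N:3]=[N+:7]=[N-:5]>>Brc1ccc[n:6]2[n:5][n:7][n:3][c:1]12`? As drawn, from left to right, this step is an azide-tetrazole ring closure.

One bond has to be made: N6-N5 forms, joining the end of the azide chain to the ring nitrogen. No bond has to be broken, and every connection drawn in the reactant is still there in the product. C1-N3, drawn single in the reactant, gains double-bond character, and N3-N7, drawn double in the reactant, loses double-bond character. N7-N5, drawn double in the reactant, is the end link of the chain and lies inside the new ring in the product.

The reactant is a pyridine ring with two substituents on neighbouring carbons. C1 is the ring carbon bonded to the ring nitrogen N6, and it bears the azide group through N3. The azide is a chain of three nitrogens, N3, N7 and N5, drawn with double bonds along it, a formal plus charge on the middle atom N7 and a formal minus charge on the end atom N5. The ring carbon on the other side of C1 bears a bromine atom, and the remaining three ring carbons each bear a hydrogen. N6 carries no substituent in the reactant: its two neighbours are C1 and one of those hydrogen-bearing carbons.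

The product has a new five-membered ring of C1, N3, N7, N5 and N6, fused to the six-membered ring at C1 and N6. N6 now bears N5 as a third neighbour, and the drawn formal charges are gone.

On geometries from B3LYP-D3(BJ)/def2-SVP throughout: electronic energies in the gas phase, with barriers from the reactant at its lowest located minimum. The barrier of this step: 21.0 kcal/mol at B3LYP-D3(BJ)/def2-SVP; 20.9 kcal/mol at B3LYP-D3(BJ)/def2-TZVP; the move, -0.1 kcal/mol. In its class, 355 steps computed alike, the same change comes to -0.1 kcal/mol in the median and to between -0.5 kcal/mol and +0.7 kcal/mol in eight of ten: this step lies inside that span. Between B3LYP-D3(BJ)/def2-SVP and B3LYP-D3(BJ)/def2-TZVP the class's median move is small, -0.1 kcal/mol: on a next step of this class computed alike it is the allowance that counts: 0.8 kcal/mol around the barrier at B3LYP-D3(BJ)/def2-SVP with the median added, as in eight of ten or more of these steps. On this step itself 21.0 kcal/mol with the median added gives 20.9 kcal/mol, 0.0 kcal/mol from the 20.9 kcal/mol at B3LYP-D3(BJ)/def2-TZVP: within that allowance.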